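Trust nothing that cannot be read off the drawing, so start there. The reaction as drawn is `O=C1CC[N+:1](=[CH2:7])[N-:8]1.C[C:2](C)=[N:9]CC#N>>C[C:2]1(C)[N:8]2C(=O)CC[N:1]2[CH2:7][N:9]1CC#N`.

On the left stands a ring of a carbonyl carbon, two methylene carbons and the two nitrogens N1 and N8. That ring has five atoms. N8 sits next to the carbonyl carbon and carries the negative formal charge. N1, its neighbour in the ring, carries the positive formal charge and holds the methylene carbon C7 by a double bond. The partner is an imine. Its carbon C2 bears two methyl groups, and its nitrogen N9 bears the cyanomethyl group, a methylene carbon joined to a cyano group.

On the right, C7 is joined to N9 and N8 to C2, so a new ring closes through C2, N8, N1, C7 and N9. Two bonds form, C7-N9 and N8-C2. C7-N1 drops to a single bond, and N9-C2 drops to a single bond. The carbonyl group and the cyano group appear on both sides of the drawing.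

The step drawn here, read from left to right, is a 1,3-dipolar cycloaddition of an azomethine imine to an imine.

Lengths and energies have to come from the calculation. For all that comes, unless the sentence names something else, read every energy as electronic energy at B3LYP-D3(BJ)/def2-SVP in the gas phase and every barrier as measured from the complex of the two partners. By bond order is meant the Wiberg bond order in the IAO basis, by charge the IAO charge.

Start with the atoms that must meet: how far apart are C7 and N9, and N8 and C2, at the opening of the stretch in which the bonds change? 3% into the stretch of the path in which the bonds change, the electronic energy at B3LYP-D3(BJ)/def2-SVP in the gas phase stands at 6.9 kcal/mol above the complex of the two partners; C7-N9 is 2.61 Å long (bond order 0.06), N8-C2 is 2.57 Å long (0.06).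

Where along that stretch does the transition state lie? The transition state lies at 47% of the stretch of the path in which the bonds change. The optimised structure at that place has the endo shape, with the cyanomethyl group on N9 pointing to the side of N1, the dipole's middle atom. The path runs in one stage.

How high does the transition state stand? The climb comes out as an 18.0 kcal/mol barrier in electronic energy above the complex of the two partners at B3LYP-D3(BJ)/def2-SVP in the gas phase. Beside it stands a 21.4 kcal/mol barrier in electronic energy above the complex of the two partners at ωB97M-V/def2-TZVP//B3LYP-D3(BJ)/def2-SVP in the gas phase.

How far have the bond changes come at that transition state? Judged by how far the bond changes have come at the transition state, 39% on average (under 40% early, over 60% late), the transition state is early; the per cent of the stretch says where it lies on the way, which is another measure.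

What lengths do C7-N9 and N8-C2 reach beyond the transition state? 97% into the stretch of the path in which the bonds change, the electronic energy at B3LYP-D3(BJ)/def2-SVP in the gas phase stands at 5.5 kcal/mol below the complex of the two partners; C7-N9 is 1.47 Å long (bond order 0.97), N8-C2 is 1.58 Å long (0.86). The point at 97% of that stretch is not the path's end: its energy stands 8.3 kcal/mol above the minimum at the product end of the path. The calculation gives a -13.8 kcal/mol reaction energy in electronic energy between the minima at the two ends of the path at B3LYP-D3(BJ)/def2-SVP in the gas phase.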